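`C=[C:5]1C[CH:2]=[C:6](O)[O:4]1`

The bond C5-C2 has to be made and C5-O4 broken in `C=[C:5]1C[CH:2]=[C:6](O)[O:4]1>>C=[C:5]1C[CH:2]1[C:6](O)=[O:4]`: what does the step do to its atoms, and what barrier does it carry?

A carbon-carbon bond forms, a carbon-oxygen bond breaks, a carbon-oxygen single bond becomes a double bond and a carbon-carbon double bond becomes a single bond: this pattern the step shares with the other members of its class, steps that start from one molecule, all from a public data set, all recomputed alike. The sorting looks at the changing bonds and at which of them share an atom, at nothing beyond in the molecule; the members hold up to 10 non-hydrogen atoms.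

The reactant is one molecule built on a five-membered ring: O4 joins C5 and C6, a ring methylene carbon links C5 and C2, and C2 and C6 share the double bond of the ring. C5 carries an exocyclic double bond to a methylene group. C2 bears one hydrogen. C6 bears a hydroxyl group as well as O4. C5 and C2 are both bonded to the ring methylene carbon, and in the step C5-C2 forms between them. C5-O4 breaks, and the ring of the reactant opens there. C6-O4 rises to a double bond, and C6-C2 drops to a single bond. At the saddle point C5, C2, C6 and O4 form a ring of four atoms. The product `C=[C:5]1C[CH:2]1[C:6](=[O:4])O` has a new three-membered carbon ring of C5, C2 and the methylene carbon. C2 now bears a carboxylic acid group, in which C6 holds O4 as its carbonyl oxygen, and C5 bears the exocyclic double bond within the new ring.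

On geometries from B3LYP-D3(BJ)/def2-SVP throughout: electronic energies in the gas phase, with barriers from the minimum at the reactant end of the path. -2.5 kcal/mol: by so much this step's barrier moves from M06-2X/def2-TZVP, 62.6 kcal/mol, to ωB97M-V/def2-TZVP, 60.1 kcal/mol. Among the 82 steps of its class computed alike the median move is -3.0 kcal/mol; between -3.8 kcal/mol and -1.1 kcal/mol lie eight of ten: this step lies inside that span. For a next step of this class computed alike, add the class's median to its barrier at M06-2X/def2-TZVP and allow 1.9 kcal/mol either way for the barrier at ωB97M-V/def2-TZVP: it held in eight of ten or more of these steps. 2.5 kcal/mol is this step's miss with nothing added, 0.5 kcal/mol its miss with the median added (62.6 kcal/mol gives 59.6 kcal/mol, against 60.1 kcal/mol at ωB97M-V/def2-TZVP); the second is within the allowance. This step belongs to the 82 steps counted.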